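Look first at what sits on the reacting atoms in `C[C:8](=[O:3])/[CH:7]=[CH:9]/Cl.C[C:1](C)=[CH:5]c1ccco1>>C[C:8]1=[CH:7][C@@H:9](Cl)[C@@H:5](c2ccco2)[C:1](C)(C)[O:3]1`. In the first molecule, C8 carries a methyl group and the carbonyl oxygen O3. C7 carries one hydrogen, and C9, the other end of that carbon-carbon double bond, carries chlorine. In the second molecule, C1 carries two methyl groups, while C5 carries one hydrogen and a furan ring.

As drawn, from left to right, this step is a hetero-Diels-Alder reaction of a heterodiene with an alkene.

Two bonds form, C9-C5 and O3-C1. The product is drawn with a six-membered ring. C7-C8 rises to a double bond, and C8-O3 drops to a single bond. C9-C7 drops to a single bond, and C5-C1 drops to a single bond.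

The forecaster reasoned that the enone side was poor in electrons, and it reasoned that the furan ring and the methyl groups made the alkene rich in them. The forecaster thought this pairing should bring the barrier under that of an unactivated case. It expected the two methyl groups on C1 to work against that gain. For the energy of the whole step, the forecaster reasoned that swapping double bonds for new single bonds should pay. It also expected a cost from the conjugation that the product would give up at the furan and in the enone. The forecaster concluded that the step should be moderately exothermic.

For the height of the climb, unless something else is named, an energy here is an electronic energy at ωB97M-V/def2-TZVP on geometries from B3LYP-D3(BJ)/def2-SVP in the gas phase and a barrier is counted from the separated molecules. The calculation gives a barrier that comes to 22.1 kcal/mol above the separated molecules, in electronic energy at ωB97M-V/def2-TZVP//B3LYP-D3(BJ)/def2-SVP in the gas phase. The blind forecast of 21.0 kcal/mol for the barrier in electronic energy above the separated molecules at ωB97M-V/def2-TZVP//B3LYP-D3(BJ)/def2-SVP in the gas phase lies 1.1 kcal/mol under the calculated value and counts as a hit.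

That is the bare electronic figure, and a working chemist will want the other kinds beside it. Zero-point energy comes next, with a barrier that comes to 23.5 kcal/mol above the separated molecules, in electronic energy with zero-point energy at ωB97M-V/def2-TZVP//B3LYP-D3(BJ)/def2-SVP in the gas phase. Enthalpy brings a barrier that comes to 22.6 kcal/mol above the separated molecules, in enthalpy at ωB97M-V/def2-TZVP//B3LYP-D3(BJ)/def2-SVP in the gas phase. The step from there to free energy shows a barrier that comes to 38.0 kcal/mol above the separated molecules, in free energy (harmonic, 1 atm) at ωB97M-V/def2-TZVP//B3LYP-D3(BJ)/def2-SVP in the gas phase. A separate treatment of the low modes brings a barrier that comes to 38.5 kcal/mol above the separated molecules, in free energy (low modes after Grimme, 1 atm) at ωB97M-V/def2-TZVP//B3LYP-D3(BJ)/def2-SVP in the gas phase.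

A standard state fixes the concentration at which each dissolved species is counted, in place of a gas pressure. On that footing the harmonic treatment shows a barrier that comes to 36.1 kcal/mol above the separated molecules, in free energy (harmonic, 1 M) at ωB97M-V/def2-TZVP//B3LYP-D3(BJ)/def2-SVP in the gas phase. The low-mode treatment shows a barrier that comes to 36.6 kcal/mol above the separated molecules, in free energy (low modes after Grimme, 1 M) at ωB97M-V/def2-TZVP//B3LYP-D3(BJ)/def2-SVP in the gas phase.

Now back to electronic energy, with the same geometries and other methods. Keeping the structures of the saddle point and of the minima on both sides as B3LYP-D3(BJ)/def2-SVP gave them, the barrier in electronic energy above the separated molecules in the gas phase is 15.9 kcal/mol at B3LYP-D3(BJ)/def2-SVP, 20.9 kcal/mol at B3LYP-D3(BJ)/def2-TZVP, 19.5 kcal/mol at M06-2X/6-31G(d) and 22.1 kcal/mol at ωB97M-V/def2-TZVP. Taken one at a time, going from B3LYP-D3(BJ)/def2-SVP to B3LYP-D3(BJ)/def2-TZVP//B3LYP-D3(BJ)/def2-SVP, in electronic energy in the gas phase, raises the barrier, counted from the separated molecules, by 5.0 kcal/mol. In the same way, going from B3LYP-D3(BJ)/def2-SVP to M06-2X/6-31G(d)//B3LYP-D3(BJ)/def2-SVP, in electronic energy in the gas phase, raises the barrier, counted from the separated molecules, by 3.6 kcal/mol.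

Continuum solvent comes last. Going from the gas phase to a conductor-like polarizable continuum model of acetonitrile at B3LYP-D3(BJ)/def2-SVP, in electronic energy, raises the barrier, counted from the separated molecules, by 1.9 kcal/mol. Next, going from the gas phase to the SMD (solvation model based on density) continuum model of acetonitrile at B3LYP-D3(BJ)/def2-SVP, in electronic energy, raises the barrier, counted from the separated molecules, by 2.4 kcal/mol. Finally, going from the gas phase to the SMD (solvation model based on density) continuum model of toluene at B3LYP-D3(BJ)/def2-SVP, in electronic energy, raises the barrier, counted from the separated molecules, by 2.3 kcal/mol.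

That leaves the question of where the step leads. The path shows a reaction energy that comes to -22.5 kcal/mol between the minima at the two ends of the path, in electronic energy at ωB97M-V/def2-TZVP//B3LYP-D3(BJ)/def2-SVP in the gas phase. The step also shows a reaction energy that comes to -30.3 kcal/mol between the separate, relaxed molecules of the two sides, in electronic energy at ωB97M-V/def2-TZVP//B3LYP-D3(BJ)/def2-SVP in the gas phase. The blind forecast of -20.0 kcal/mol for the reaction energy in electronic energy between the separate, relaxed molecules of the two sides at ωB97M-V/def2-TZVP//B3LYP-D3(BJ)/def2-SVP in the gas phase lies 10.3 kcal/mol over the calculated value.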